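The question is this: across the levels of theory at hand, how high is the barrier of the step `O=[c:8]1[o:9][n:3][c:6](-[c:1]2cccc(-c3ccncc3)c2)[o:2]1>>O=[C:8]=[O:9].c1cc(-c2ccncc2)c[c:1]([N:3]=[C:6]=[O:2])c1`, and what is its reaction energy?

C1-N3 has to form, and three bonds have to break: C1-C6, N3-O9 and C8-O2. The aryl carbon C1 starts out bonded to C6 and ends up bonded to N3. The five-membered ring of the reactant opens at N3-O9 and at C8-O2. C6-O2 rises to a double bond, and O9-C8 rises to a double bond as well. Two molecules leave the ring: one holds C8, O9 and the exocyclic oxygen, and the other holds N3, C6 and O2 on the aryl group. As drawn, from left to right, this step is a loss of carbon dioxide from a dioxazolone to an isocyanate (the Lossen type).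

Three things stand open. How far does the barrier differ from level to level? Which way does each level shift it from the level of the geometry? And what reaction energy does each level assign to the step?

The saddle point and the minima on both sides were optimised at B3LYP-D3(BJ)/def2-SVP, and every other level here is a single point on those geometries. Barriers are counted from the reactant at its lowest located minimum; unless something else is named they are given in electronic energy, in the gas phase, at B3LYP-D3(BJ)/def2-SVP.

The shifts come before the barriers themselves. Keeping the functional and exchanging the basis set, in electronic energy in the gas phase, the change from B3LYP-D3(BJ)/def2-SVP to B3LYP-D3(BJ)/def2-TZVP//B3LYP-D3(BJ)/def2-SVP lowers the barrier, counted from the reactant at its lowest located minimum, by 4.4 kcal/mol. Now the functional is exchanged while the basis set stays, and in electronic energy in the gas phase, the change from B3LYP-D3(BJ)/def2-SVP to ωB97X-D/def2-SVP//B3LYP-D3(BJ)/def2-SVP raises the barrier, counted from the reactant at its lowest located minimum, by 7.0 kcal/mol. With functional and basis set both exchanged, in electronic energy in the gas phase, the change from B3LYP-D3(BJ)/def2-SVP to ωB97X-D/def2-TZVP//B3LYP-D3(BJ)/def2-SVP raises the barrier, counted from the reactant at its lowest located minimum, by 3.5 kcal/mol. The remaining level shares that basis set under another functional, and in electronic energy in the gas phase, the change from B3LYP-D3(BJ)/def2-SVP to M06-2X/def2-TZVP//B3LYP-D3(BJ)/def2-SVP raises the barrier, counted from the reactant at its lowest located minimum, by 7.4 kcal/mol.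

How high, then, does the saddle point stand at each level? The calculation starts from a barrier in electronic energy above the reactant at its lowest located minimum at B3LYP-D3(BJ)/def2-SVP in the gas phase that comes to 42.3 kcal/mol. Next in the same order comes a barrier in electronic energy above the reactant at its lowest located minimum at B3LYP-D3(BJ)/def2-TZVP//B3LYP-D3(BJ)/def2-SVP in the gas phase that comes to 37.9 kcal/mol. The third entry is a barrier in electronic energy above the reactant at its lowest located minimum at ωB97X-D/def2-SVP//B3LYP-D3(BJ)/def2-SVP in the gas phase that comes to 49.3 kcal/mol. The single points then continue with a barrier in electronic energy above the reactant at its lowest located minimum at ωB97X-D/def2-TZVP//B3LYP-D3(BJ)/def2-SVP in the gas phase that comes to 45.8 kcal/mol. The series closes with a barrier in electronic energy above the reactant at its lowest located minimum at M06-2X/def2-TZVP//B3LYP-D3(BJ)/def2-SVP in the gas phase that comes to 49.7 kcal/mol.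

What separates the dioxazolone from carbon dioxide and the isocyanate at these levels? The step carries a reaction energy in electronic energy between the separate, relaxed molecules of the two sides at B3LYP-D3(BJ)/def2-SVP in the gas phase that comes to -41.3 kcal/mol. Keeping the order of the barriers, next stands a reaction energy in electronic energy between the separate, relaxed molecules of the two sides at B3LYP-D3(BJ)/def2-TZVP//B3LYP-D3(BJ)/def2-SVP in the gas phase that comes to -45.2 kcal/mol. Then comes a reaction energy in electronic energy between the separate, relaxed molecules of the two sides at ωB97X-D/def2-SVP//B3LYP-D3(BJ)/def2-SVP in the gas phase that comes to -40.2 kcal/mol. The fourth value is a reaction energy in electronic energy between the separate, relaxed molecules of the two sides at ωB97X-D/def2-TZVP//B3LYP-D3(BJ)/def2-SVP in the gas phase that comes to -42.7 kcal/mol. The fifth is a reaction energy in electronic energy between the separate, relaxed molecules of the two sides at M06-2X/def2-TZVP//B3LYP-D3(BJ)/def2-SVP in the gas phase that comes to -39.9 kcal/mol.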